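`C[C:1]([CH:6]=[CH2:7])=[CH2:8].C[N:3]=[O:9]>>C[C:1]1=[CH:6][CH2:7][N:3](C)[O:9][CH2:8]1`

`Cl[C:1]([CH:6]=[CH2:7])=[CH2:8].C[N:3]=[O:9]>>C[N:3]1[CH2:7][CH:6]=[C:1](Cl)[CH2:8][O:9]1`

As drawn, from left to right, either reaction is a hetero-Diels-Alder reaction of a diene with a heterodienophile.

In both the methyl member and the chloro member the heterodienophile is the same molecule, nitrosomethane, whose N3 carries a methyl group and is doubly bonded to O9. The diene is isoprene in the methyl member and chloroprene in the chloro member, each with the carbon chain C8, C1, C6, C7. In both reactions two bonds form, C7-N3 and C8-O9, and no bond breaks. C7-C6 drops to a single bond, C1-C8 drops to a single bond, N3-O9 drops to a single bond, and C6-C1 rises to a double bond. The one group changed is the substituent on C1, methyl in one member and chlorine in the other. C1 is an inner carbon of the diene, bonded directly to C8 and part of neither new bond. Each product is a six-membered ring of C1, C6, C7, N3, O9 and C8, with the group on C1.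

The kind of energy and the medium stay the same throughout: electronic energy, in the gas phase; the geometries come from B3LYP-D3(BJ)/def2-SVP for both levels; which barrier is the lower is said only for gaps over 1.0 kcal/mol; a barrier means, for both members, the height above the separated molecules.

At M06-2X/def2-TZVP, the methyl member has a barrier of 13.5 kcal/mol and the chloro member one of 12.4 kcal/mol, a gap of 1.1 kcal/mol with the chloro member as the lower.

The methyl member comes to a barrier of 14.8 kcal/mol at ωB97M-V/def2-TZVP, the chloro member to one of 13.5 kcal/mol; the gap is 1.3 kcal/mol, and the lower barrier is the chloro member's.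

Set against M06-2X/def2-TZVP, ωB97M-V/def2-TZVP moves the methyl member's barrier by +1.3 kcal/mol and the chloro member's by +1.1 kcal/mol; with its sign, as the chloro member's barrier less the methyl member's, the gap reads -1.1 kcal/mol and then -1.3 kcal/mol: a move of 0.2 kcal/mol.

With 527 pairs of 530 reactions of this class counted, a single barrier moves by a median of 0.5 kcal/mol, the gap of a pair by a median of 0.2 kcal/mol, signs left aside; eight of ten gaps stay within 0.4 kcal/mol; where the gap is called at M06-2X/def2-TZVP, in 379 pairs, the order holds at ωB97M-V/def2-TZVP in 361, turns in none and is too close to call in 18; the count takes in this pair too.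

As for a further pair of this class, the gap at ωB97M-V/def2-TZVP is estimated as the gap at M06-2X/def2-TZVP, plus or minus 0.4 kcal/mol in eight cases of ten; a barrier by itself moves by 0.5 kcal/mol in the median, at least twice as far as a gap (0.2 kcal/mol); none of these numbers says how accurate either level is.

Here the gap moves by 0.2 kcal/mol, which is within the allowance of 0.4 kcal/mol; the pair's order holds: the chloro member has the lower barrier at M06-2X/def2-TZVP and at ωB97M-V/def2-TZVP.

How often such an estimate holds was counted on some computed cases of the class; for further cases it may hold less often.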